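Reaction as drawn, for later: `CC(C)(C)[C:5]#[N+:4][N-:3][C:9](C)=[O:2]>>CC(C)(C)[c:5]1[o:2][c:9](C)[n:3][n:4]1`. A tert-butyl group sits on C5, the nitrile carbon, and a methyl group sits on C9, the carbonyl carbon of the acetyl group. On the left is a nitrile imine with that acetyl group on its end nitrogen, N3. C5 is triply bonded to N4, which carries the formal plus charge. N4 is singly bonded to N3, which carries the formal minus charge, and N3 is singly bonded to C9. C9 has a double bond to O2. The chain runs C5, N4, N3, C9, O2, with C5 and O2 at its two ends.

One bond forms here and none is drawn as breaking: O2 joins C5, and the new bond C5-O2 closes the ring. In the same step, C9-O2 drops to a single bond, N3-C9 rises to a double bond, and C5-N4 goes from triple to double. The product is a neutral five-membered ring of one oxygen, two nitrogens and two carbons. O2 is now bonded to both C5 and C9.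

Of this reaction's class 36 reactions are computed by us and summarised on a card (the numbers of one class's reactions, counted together); each is, as drawn, a ring closure of an N-acyl nitrile imine to a 1,3,4-oxadiazole; without exception they start from a nitrile imine with a carbon-bound group on the nitrile carbon and an acyl, methoxycarbonyl, dimethylcarbamoyl or (methylthio)carbonyl group on the end nitrogen. The level is ωB97M-V/def2-TZVP//B3LYP-D3(BJ)/def2-SVP in the gas phase, the energies are electronic, and a barrier counts from the minimum at the reactant end of the path. The card's barriers: median 5.1 kcal/mol; eight in ten from 4.8 kcal/mol to 5.7 kcal/mol. How far the median of the others carries as an estimate, the members show: left out in turn and given it, they are missed by 0.4 kcal/mol on the mean; for 100% of them it lies within two kcal/mol. Made without this reaction, the estimate is 5.1 kcal/mol. This reaction's barrier from the calculation itself is 3.4 kcal/mol. The range of eight in ten of the card's barriers has this one under its lower end. The estimate stands 1.7 kcal/mol too high, which is larger than the 0.4 kcal/mol that the card errs by on the mean. At the saddle point, for C5-O2 eight of ten of the card's reactions have 2.28 Å to 2.31 Å, the card estimates 2.30 Å, and the calculation gives 2.38 Å.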